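`C/[CH:7]=[CH:9]/[CH:5]=[CH:4]/CO.FC(F)C[CH:3]=[O:1]`

Notes to self, reading the drawing first. The chain carries a methyl group on C7 and a hydroxymethyl group on C4, and the aldehyde carbon C3 carries a difluoroethyl chain, with O1 as its carbonyl oxygen. As drawn: `C/[CH:7]=[CH:9]/[CH:5]=[CH:4]/CO.FC(F)C[CH:3]=[O:1]>>C[C@H:7]1[CH:9]=[CH:5][C@@H:4](CO)[O:1][C@@H:3]1CC(F)F`. As drawn, from left to right, this step is a hetero-Diels-Alder reaction of a diene with a heterodienophile. C7-C3 and C4-O1 form. C9-C5 rises to a double bond, while C7-C9, C5-C4 and C3-O1 each drop to a single bond. The drawn product has a six-membered ring with O1 in it.

The forecaster reasoned that the carbon-oxygen pi bond of the aldehyde was strong and polarised, which should make it a reluctant partner. It reasoned that the difluoromethyl group should make C3 more electrophilic. It held that the methyl group on C7 should push density toward C7 and lower the barrier, though it probably mistook the polarity, as a methyl there shifts pi density toward C9 and C4. For the reaction energy, the forecaster reasoned that the conjugation of the diene would be lost. It expected the oxygen in the new ring to make the step less exothermic than an all-carbon one.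

Now the numbers. For everything that comes next, unless the sentence names something else, read every energy as electronic energy at ωB97M-V/def2-TZVP on geometries from B3LYP-D3(BJ)/def2-SVP in the gas phase and every barrier as measured from the separated molecules. The calculation finds a barrier of 20.4 kcal/mol above the separated molecules, in electronic energy at ωB97M-V/def2-TZVP//B3LYP-D3(BJ)/def2-SVP in the gas phase. The blind forecast of 29.0 kcal/mol for the barrier in electronic energy above the separated molecules at ωB97M-V/def2-TZVP//B3LYP-D3(BJ)/def2-SVP in the gas phase came out 8.6 kcal/mol too high.

Next, the kinds of energy, one at a time. Zero-point energy brings the saddle point to a barrier of 23.2 kcal/mol above the separated molecules, in electronic energy with zero-point energy at ωB97M-V/def2-TZVP//B3LYP-D3(BJ)/def2-SVP in the gas phase. The enthalpy of activation is the enthalpy difference between the saddle point and the starting molecules, so electronic energy plus the zero-point and thermal terms. For this step, the computed value is a barrier of 22.0 kcal/mol above the separated molecules, in enthalpy at ωB97M-V/def2-TZVP//B3LYP-D3(BJ)/def2-SVP in the gas phase. Free energy in the harmonic treatment comes to a barrier of 37.8 kcal/mol above the separated molecules, in free energy (harmonic, 1 atm) at ωB97M-V/def2-TZVP//B3LYP-D3(BJ)/def2-SVP in the gas phase. Treating the low modes after Grimme gives a barrier of 38.1 kcal/mol above the separated molecules, in free energy (low modes after Grimme, 1 atm) at ωB97M-V/def2-TZVP//B3LYP-D3(BJ)/def2-SVP in the gas phase. The standard state is the remaining choice, and the harmonic treatment now stands at a barrier of 35.9 kcal/mol above the separated molecules, in free energy (harmonic, 1 M) at ωB97M-V/def2-TZVP//B3LYP-D3(BJ)/def2-SVP in the gas phase. The low-mode treatment in that standard state stands at a barrier of 36.2 kcal/mol above the separated molecules, in free energy (low modes after Grimme, 1 M) at ωB97M-V/def2-TZVP//B3LYP-D3(BJ)/def2-SVP in the gas phase.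

So far every count started from the separated molecules. The other start is the complex of the two partners, the minimum at the reactant end of the path. From there the same saddle point has a barrier of 26.8 kcal/mol above the complex of the two partners, in electronic energy at ωB97M-V/def2-TZVP//B3LYP-D3(BJ)/def2-SVP in the gas phase. With low modes after Grimme it has a barrier of 30.0 kcal/mol above the complex of the two partners, in free energy (low modes after Grimme, 1 atm) at ωB97M-V/def2-TZVP//B3LYP-D3(BJ)/def2-SVP in the gas phase. Counted from the complex of the two partners the barrier in electronic energy at B3LYP-D3(BJ)/def2-SVP in the gas phase is 10.1 kcal/mol higher than counted from the separated molecules. The depth of the complex is no sharp number here: in a double-zeta basis close partners borrow each other's basis functions, and that lowers both the complex and the transition state by a few kcal/mol against the separated molecules.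

Where does the step lead? The step has a reaction energy that comes to -31.3 kcal/mol between the separate, relaxed molecules of the two sides, in electronic energy at ωB97M-V/def2-TZVP//B3LYP-D3(BJ)/def2-SVP in the gas phase. The blind forecast of -17.0 kcal/mol for the reaction energy in electronic energy between the separate, relaxed molecules of the two sides at ωB97M-V/def2-TZVP//B3LYP-D3(BJ)/def2-SVP in the gas phase came out 14.3 kcal/mol too high. The path shows a reaction energy that comes to -18.9 kcal/mol between the minima at the two ends of the path, in electronic energy at ωB97M-V/def2-TZVP//B3LYP-D3(BJ)/def2-SVP in the gas phase. The same path also shows a reaction energy that comes to -14.5 kcal/mol between the minima at the two ends of the path, in electronic energy at B3LYP-D3(BJ)/def2-SVP in the gas phase.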